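In the drawn reaction, `Fc1cccc([C:2]2=[C:1](Cl)[C:9](=[O:4])[C:8](=[O:5])[O:7]2)c1>>[O+:5]#[C-:8].Fc1cccc([C:2](=[O:7])[C:1](Cl)=[C:9]=[O:4])c1`, the reacting ring atoms carry a chlorine atom on C1, a meta-fluorophenyl group on C2 and carbonyl oxygens on C9 and C8. As drawn, from left to right, this step is a loss of carbon monoxide from a furan-2,3-dione to an alpha-oxoketene. The reactant is a five-membered ring of one oxygen and four carbons, linked in the order O7, C2, C1, C9, C8 and back to O7. C2 and C1 are joined by a drawn double bond. C9 is a ketone carbon between C1 and C8, and it bears O4. C8 bears O5 and is bonded to the ring oxygen O7, as the carbonyl carbon of a cyclic ester. Two bonds break, both at C8: O7-C8 breaks, and C8-C9 breaks. C8 departs with O5 as carbon monoxide, drawn with a negative formal charge on C8 and a positive formal charge on O5. C8-O5 rises to a triple bond. The other product is an open chain. O7 is bonded to C2 alone and is a ketone oxygen there: O7-C2 rises to a double bond. C1-C2 drops to a single bond. C9-C1 rises to a double bond, and C9 is the central carbon of the ketene unit, between C1 and O4. In this chain, C2 stands between the meta-fluorophenyl group and C1, and C1 stands between C2 and C9. A barrier is counted from the reactant at its lowest located minimum; the structures are the gas-phase ones throughout, and a solvent model is laid on them in single-point calculations; all barriers rest on electronic energies from B3LYP-D3(BJ)/def2-SVP. The barrier of this step is 35.1 kcal/mol in the gas phase, 37.8 kcal/mol in a conductor-like polarizable continuum model of acetonitrile: the change of medium shifts the barrier by +2.7 kcal/mol. In the class as counted, 368 steps, this change of medium moves the barrier by +3.1 kcal/mol in the median; +1.8 kcal/mol to +3.7 kcal/mol covers eight of ten steps; this step belongs to those counted and lies within that span. When a further step of the class is taken up, to get the barrier in the conductor-like model of acetonitrile, add 3.1 kcal/mol to the one in the gas phase, plus or minus 1.3 kcal/mol, the span's greatest distance from the median; that margin is on the change of medium alone. Worked through for this step, 35.1 kcal/mol plus 3.1 kcal/mol equals 38.2 kcal/mol, and the calculation in the conductor-like model of acetonitrile has 37.8 kcal/mol; the two lie 0.4 kcal/mol apart, inside the margin; without the 3.1 kcal/mol of the rule the gap is 2.7 kcal/mol.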